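`[N-:8]=[N+:5]=[O:6].C[C:4](Oc1ccccc1)=[CH2:9]`

Let us start with what is on the board. C4 carries a methyl group and a phenoxy group, and a double bond joins it to C9, a methylene end. The other molecule is a three-atom chain, N8, N5 and O6, with a negative formal charge on N8 and a positive one on N5. We write the step as `[N-:8]=[N+:5]=[O:6].C[C:4](Oc1ccccc1)=[CH2:9]>>C[C@:4]1(Oc2ccccc2)[O:6][N:5]=[N:8][CH2:9]1`.

As drawn, from left to right, this step is a 1,3-dipolar cycloaddition of nitrous oxide to an alkene.

Two bonds form, O6-C4 and N8-C9, and the drawn product holds a ring of five atoms. C4-C9 drops to a single bond, and O6-N5 drops to a single bond as well.

How hard should this be? The forecaster reasoned that nitrous oxide was a reluctant dipole, because its linear framework would have to bend and lose delocalization. The forecaster expected the phenoxy group on C4 to push electron density onto C9, and it reasoned that this would help. The forecaster judged the barrier from the balance of the two. The forecaster reasoned that two new single bonds would replace two pi-type bonds, and it expected a downhill reaction. The forecaster argued that the weak oxygen-nitrogen bond would keep the energy release in check.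

Now we turn to the calculation. Here the level is ωB97M-V/def2-TZVP//B3LYP-D3(BJ)/def2-SVP in the gas phase, energies are told in electronic energy and a barrier is measured from the separated molecules, save where something else is named. The climb comes out as a 27.9 kcal/mol barrier above the separated molecules, in electronic energy at ωB97M-V/def2-TZVP//B3LYP-D3(BJ)/def2-SVP in the gas phase. The blind forecast of 23.0 kcal/mol for the barrier in electronic energy above the separated molecules at ωB97M-V/def2-TZVP//B3LYP-D3(BJ)/def2-SVP in the gas phase proved 4.9 kcal/mol too low.

From where do we count? The two partners also form a complex, a minimum of its own at the reactant end of the path. From that minimum the calculation has a 31.1 kcal/mol barrier above the complex of the two partners, in electronic energy at ωB97M-V/def2-TZVP//B3LYP-D3(BJ)/def2-SVP in the gas phase.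

Let us now step over to the level of the optimised structures and ask how far apart the two zeros lie. Counted from the complex of the two partners the barrier in electronic energy at B3LYP-D3(BJ)/def2-SVP in the gas phase is 4.7 kcal/mol higher than counted from the separated molecules. Keep basis-set superposition in mind: with a double-zeta basis, partners that sit close use each other's basis functions, so the complex and the saddle point both come out a few kcal/mol too low relative to the separated molecules.

Next we keep the structures fixed and change only the method. One set of structures, the saddle point and the minima on both sides as optimised at B3LYP-D3(BJ)/def2-SVP, gives a barrier in electronic energy above the separated molecules in the gas phase of 21.2 kcal/mol at B3LYP-D3(BJ)/def2-SVP, 24.3 kcal/mol at B3LYP/6-31G(d), 25.2 kcal/mol at PBE0-D3(BJ)/def2-TZVP, 30.3 kcal/mol at ωB97X-D/def2-TZVP and 27.9 kcal/mol at ωB97M-V/def2-TZVP. Taking each against the starting value in turn, from B3LYP-D3(BJ)/def2-SVP to B3LYP/6-31G(d)//B3LYP-D3(BJ)/def2-SVP the barrier, counted from the separated molecules, rises by 3.1 kcal/mol; both barriers are in electronic energy in the gas phase. For the next method, from B3LYP-D3(BJ)/def2-SVP to PBE0-D3(BJ)/def2-TZVP//B3LYP-D3(BJ)/def2-SVP the barrier, counted from the separated molecules, rises by 4.0 kcal/mol; both barriers are in electronic energy in the gas phase. The third comparison reads differently in size: from B3LYP-D3(BJ)/def2-SVP to ωB97X-D/def2-TZVP//B3LYP-D3(BJ)/def2-SVP the barrier, counted from the separated molecules, rises by 9.1 kcal/mol; both barriers are in electronic energy in the gas phase.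

The final change on the board is the medium, with two models for each of two solvents. At B3LYP-D3(BJ)/def2-SVP, in electronic energy, a conductor-like polarizable continuum model of acetonitrile in place of the gas phase moves the barrier, counted from the separated molecules, by 0.3 kcal/mol: the two values count as about the same, while at B3LYP-D3(BJ)/def2-SVP, in electronic energy, the SMD (solvation model based on density) continuum model of acetonitrile in place of the gas phase lowers the barrier, counted from the separated molecules, by 2.0 kcal/mol. For the other solvent, at B3LYP-D3(BJ)/def2-SVP, in electronic energy, a conductor-like polarizable continuum model of toluene in place of the gas phase moves the barrier, counted from the separated molecules, by 0.1 kcal/mol: the two values count as about the same, while at B3LYP-D3(BJ)/def2-SVP, in electronic energy, the SMD (solvation model based on density) continuum model of toluene in place of the gas phase lowers the barrier, counted from the separated molecules, by 1.1 kcal/mol.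

Where does the step lead? We write down a reaction energy that comes to -15.1 kcal/mol between the separate, relaxed molecules of the two sides, in electronic energy at ωB97M-V/def2-TZVP//B3LYP-D3(BJ)/def2-SVP in the gas phase. The blind forecast of -19.0 kcal/mol for the reaction energy in electronic energy between the separate, relaxed molecules of the two sides at ωB97M-V/def2-TZVP//B3LYP-D3(BJ)/def2-SVP in the gas phase proved 3.9 kcal/mol too low. We add a reaction energy that comes to -11.6 kcal/mol between the minima at the two ends of the path, in electronic energy at ωB97M-V/def2-TZVP//B3LYP-D3(BJ)/def2-SVP in the gas phase. We close with a reaction energy that comes to -5.4 kcal/mol between the minima at the two ends of the path, in electronic energy at B3LYP-D3(BJ)/def2-SVP in the gas phase.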